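Here is the step on our board: `CC(C)[C@@H]1[C@@]2([OH:2])[C@]([C@@H](C=C(CC2)C)OC(=O)c2ccc(OC)cc2)(C)CC1.c1c[n+:4]([C:1](C(C)C)=O)ccc1N1CCCC1.O=[C:9](C)[O-:6]>>[C@H]1([C@@]2(CCC(=C[C@@H](OC(c3ccc(OC)cc3)=O)[C@]2(CC1)C)C)[O:2][C:1](C(C)C)=O)C(C)C.O=[C:9](C)[OH:6].c1[n:4]ccc(N2CCCC2)c1`. The forecaster's first thought is that the hydroxyl oxygen O2 should attack the acyl carbon C1, and that the acetate should remove H2 as a general base. The forecaster saw the drawings, the bonds that change, the method and what was asked, and no number. In kind, the step is an acyl transfer from an acyl pyridinium ion to an alcohol, with a carboxylate taking the proton.

Let us take the height of the barrier next. The forecaster pictured a tight ion pair on the reactant side in the gas phase. It assumed that the acetate would lie close to the cationic ring. It reasoned that charge neutralisation would make the step strongly downhill. It argued that the pair should be well stabilised, with its charges close together, and that moving the acetate from its place beside the ring should cost energy. The forecaster reasoned that a tertiary oxygen beside an isopropyl group, facing a branched acyl group, should raise the barrier above that of a simple alcohol. On the other side, it expected the isobutyryl pyrrolidinopyridinium to be highly electrophilic and the acetate to be a very strong base in the gas phase. From these opposing arguments the forecaster inferred a value for the barrier.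

Then the transition state, which the forecaster pictured as resembling a tetrahedral adduct. It reasoned that the acetate in the gas phase would be far more basic than the alcohol, so that H2 should be mostly transferred. It expected H2-O6 to be nearly a full bond, only slightly stretched. The forecaster argued, mistakenly, that the donating pyrrolidino group would make the pyridine a good leaving group and would weaken its bond to C1; such a donor in fact makes the pyridine a poorer leaving group and strengthens that bond. It expected C1-N4 to be clearly elongated but not fully broken.

Now we turn to the calculation. The neural network potential OrbMol v2 provided both energies and geometries. The potential approximates ωB97M-V/def2-TZVPD. Each electronic energy carries a correction from a small network trained on similar steps at the potential's target DFT level. The measure is gas-phase electronic energy, from the minimum on the reactant side; at the start of the path the molecules form a single complex. The step has a -14.7 kcal/mol reaction energy, between the minima at either end, the products lying together as one complex. The climb to the transition state comes out as a barrier of 22.3 kcal/mol. The blind forecast of 15.0 kcal/mol for the barrier came out 7.3 kcal/mol too low. The barrier starts from one arrangement and conformer of the partners, and a lower one may exist.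

Let us look inside the transition state. Bond orders are of Wiberg's kind, taken from GFN2-xTB. We begin at the alcohol oxygen. The product has O2-C1 of length 1.35 Å at the end of the path, and the transition state has O2-C1 of length 1.89 Å at the transition state. We write beside it O2-C1 with a bond order of 0.42. In the reactant we read an O2-H2 distance of 0.98 Å at the path's reactant end, and at the transition state we read an O2-H2 distance of 1.38 Å at the transition state. The board also gets O2-H2 with a bond order of 0.22.

Over at the acetate, we note C9-O6 with a bond order of 1.24 and H2-O6 with a bond order of 0.59. In the product O6 holds H2 at an H2-O6 distance of 0.97 Å at the product end, and the transition state has H2-O6 measuring 1.09 Å in the transition structure. The forecast of 1.08 Å for H2-O6 was 0.01 Å too short.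

That leaves the pyridine nitrogen N4. Its bond to the acyl carbon appears as C1-N4 with a bond order of 0.77. The reactant shows a C1-N4 separation of 1.47 Å at the path's start, and the saddle point shows C1-N4 measuring 1.56 Å at the saddle point. The guess of 1.75 Å for C1-N4 was 0.19 Å too long. Electronic energies hold no zero-point energy, and a hydrogen moves in this step. At the end of this path the pyridine has left the carbon; a shallow tetrahedral adduct on the way is not ruled out at the reference level.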